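`COc1ccc(/[CH:7]=[CH:6]\[CH2:4][N:9]=[N+:8]=[N-:1])cc1`

At the reactant end of the path stands a benzene ring with a methoxy group on one carbon and, on the carbon opposite, a three-carbon chain. C7 is the chain atom attached to the ring. It is double-bonded to C6, and C6 is joined to the methylene carbon C4. C4 carries the azide group through N9; N8 is the central nitrogen with the formal positive charge, and N1 is the terminal nitrogen with the formal negative charge. The step as drawn is `COc1ccc(/[CH:7]=[CH:6]\[CH2:4][N:9]=[N+:8]=[N-:1])cc1>>COc1ccc([C@@H:7]([CH:6]=[CH2:4])[N:1]=[N+:8]=[N-:9])cc1`.

On the right of the arrow the azide group is attached by its other end: N1 is bonded to C7, and N9 is now the terminal nitrogen. C7 carries a hydrogen, the ring, N1 and C6, four different groups, so it is a stereocentre, drawn with one configuration. C6 and C4 make up a vinyl group. C4 goes from a methylene carbon bonded to nitrogen to the terminal carbon of that vinyl group, and C7 goes from an alkene carbon to a saturated one. The benzene ring and the methoxy group are drawn alike on both sides. The bond N1-C7 forms and the bond N9-C4 breaks. C4-C6 rises to a double bond and C6-C7 drops to a single bond. The step drawn here, read from left to right, is a [3,3]-sigmatropic shift of an allylic azide (Winstein rearrangement).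

The atoms of the forming and the breaking bond are the ones to follow along the path. Charges are IAO charges and bond orders are Wiberg bond orders in the IAO basis. Barriers are counted from the minimum at the reactant end of the path; unless something else is named they are given in electronic energy, in the gas phase, at B3LYP-D3(BJ)/def2-SVP. Take the distance from N1 to C7 and the bond from C4 to N9: 3% into the stretch of the path in which the bonds change, the electronic energy at B3LYP-D3(BJ)/def2-SVP in the gas phase stands at 9.6 kcal/mol above the minimum at the reactant end of the path; N1-C7 is 2.70 Å long (bond order 0.03), N9-C4 is 1.54 Å long (0.87).

Where does the transition state lie? The transition state lies at 51% of the stretch of the path in which the bonds change. The two forming and breaking bonds have made 51% of their change in bond order at the transition state, on average: by that measure (under 40% early, over 60% late) it is central; where it lies on the way, in per cent of the stretch, is another measure.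

How high does the path climb? The calculation finds a 25.0 kcal/mol barrier in electronic energy above the minimum at the reactant end of the path at B3LYP-D3(BJ)/def2-SVP in the gas phase. Beside it stands a 28.2 kcal/mol barrier in electronic energy above the minimum at the reactant end of the path at ωB97M-V/def2-TZVP//B3LYP-D3(BJ)/def2-SVP in the gas phase.

The atoms to look at again are N1, C7, N9 and C4: 51% into the stretch of the path in which the bonds change, the electronic energy at B3LYP-D3(BJ)/def2-SVP in the gas phase stands at 25.0 kcal/mol above the minimum at the reactant end of the path; N1-C7 is 2.19 Å long (bond order 0.30), N9-C4 is 2.21 Å long (0.30). At 51% of that stretch the path is not yet at its end: the energy there lies 21.9 kcal/mol above the minimum at the product end of the path. The step has a 3.1 kcal/mol reaction energy in electronic energy between the minima at the two ends of the path at B3LYP-D3(BJ)/def2-SVP in the gas phase.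

Do N1-C7 and N9-C4 change together or one after the other? Along the path N1-C7 lags behind N9-C4. N9-C4 is half changed at 36% of the stretch of the path in which the bonds change, while N1-C7 is half changed at 65% of that stretch. The path runs in one stage.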